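Start with what sits around the reacting atoms in `C[C:2](=O)[N:3](C)N[C:1](C)=[CH2:9]`. N3 carries a methyl group and the acetyl group whose carbonyl carbon is C2. N3 is also bonded to a second nitrogen, which bears a hydrogen and is attached to C1. C1 holds a methyl group and is double-bonded to the methylene end C9. In the product `C[C:2](=O)[CH2:9][C@:1]1(C)N[N:3]1C` the acetyl group has moved to carbon, and C1 sits in a three-membered ring with both nitrogens. Reading one drawing against the other, the changes are these. C2-C9 forms. N3-C1 forms. N3-C2 breaks. C1-C9 drops to a single bond. The reacting atoms C2, N3, C1 and C9 make up a ring of four atoms at the transition state.

What would one expect from the drawings alone? The forecaster reasoned that the lone pair of the hydrogen-bearing nitrogen pushes electron density onto C9, and that C9 would therefore attack the carbonyl carbon C2. It reasoned that this attack would leave C1 open to attack by nitrogen and would turn C2 tetrahedral. The forecaster thought that the amide bond would then weaken, so that the lone pair on N3 should be free to swing onto C1 and close the small ring. Since the carbon-carbon bond was thought to set up both other events, the forecaster expected C2-C9 to change before N3-C2. The forecaster concluded that the path should run in two stages through a single saddle point. It reasoned further that the small ring would have to be almost complete before the system could relax, so the transition state should be late. For the barrier, the forecaster argued that the molecule would pay for the amide cleavage, for the lost conjugation of the double bond with its nitrogen neighbour and for the small ring, and it guessed a value on those grounds.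

Now follow the path itself from the reactant end. Two conventions are needed: the level is B3LYP-D3(BJ)/def2-SVP in the gas phase and the energies are given in electronic energy, unless something else is named; a barrier is counted from the minimum at the reactant end of the path, and by bond order is meant the Wiberg bond order in the IAO basis. A good place to check where the four ring atoms stand is low on the stretch: at 24% of the stretch of the path in which the bonds change the electronic energy at B3LYP-D3(BJ)/def2-SVP in the gas phase is 39.9 kcal/mol above the minimum at the reactant end of the path, with C2-C9 at 2.49 Å (bond order 0.04), N3-C1 at 2.24 Å (0.02), N3-C2 at 1.49 Å (0.94). Next, where does the top of the hill lie? In the calculation, the transition state lies at 62% of the stretch of the path in which the bonds change. On its position: the blind forecast that the transition state would be late does not hold: judged by how far the bond changes have come, the transition state is central. As for the sequence of the carbon-carbon bond and the amide bond, the forecast that C2-C9 would change before N3-C2 along the path stays open: the calculation does not settle it. The forecast that the path would run in two stages does not hold: the path runs in one stage.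

How high is the top? The path's own level yields a 75.1 kcal/mol barrier in electronic energy above the minimum at the reactant end of the path at B3LYP-D3(BJ)/def2-SVP in the gas phase. The second level, on the same geometries, returns a 73.3 kcal/mol barrier in electronic energy above the minimum at the reactant end of the path at ωB97M-V/def2-TZVP//B3LYP-D3(BJ)/def2-SVP in the gas phase. Concerning the height, the blind forecast of 40.0 kcal/mol for the barrier in electronic energy above the minimum at the reactant end of the path at B3LYP-D3(BJ)/def2-SVP in the gas phase lies 35.1 kcal/mol under the calculated value.

What remains is to look at the far end of the stretch, at the acetyl carbon on its new carbon neighbour and at the ring nitrogen on C1: at 100% of the stretch of the path in which the bonds change the electronic energy at B3LYP-D3(BJ)/def2-SVP in the gas phase is 39.4 kcal/mol above the minimum at the reactant end of the path, with C2-C9 at 1.54 Å (bond order 0.94), N3-C1 at 1.47 Å (0.91), N3-C2 at 2.21 Å (0.10).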